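What ring of atoms holds the bonds that change in this reaction, `C[O:5][C:3](O)(O)[CH2:4][O:7]N>>C[O:5][CH2:4][C:3](O)(O)[O:7]N`?

This step is classed by the bonds that change in it: two carbon-oxygen bonds form and two carbon-oxygen bonds break; the other members are steps that start from one molecule, taken from two public data sets and computed anew, that share this pattern. The class takes in which changing bonds share an atom and leaves out all else in a structure; in size the members go up to 9 non-hydrogen atoms.

Which atoms make up that ring? At the saddle point the reacting atoms form a ring of four atoms: C3, O5, C4 and O7, in that order, each joined to the next by a bond that changes, and O7 joined back to C3.

What stands at these atoms in the starting molecule? It has no ring and no charge as drawn. C3 is a saturated carbon with four single bonds: to O5, to C4 and to two hydroxyl groups. O5 links C3 to a methyl group. C4 is a methylene carbon that carries O7, and O7 carries an amino group through a single oxygen-nitrogen bond.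

Which bonds break, and which form? C3-O5 breaks and C4-O7 breaks. C3-O7 forms and C4-O5 forms.

What is new in the product? C4 now bears the methoxy group through O5, and C3 now bears the aminooxy group through O7, along with its two hydroxyl groups.

In this class one molecule passes through the saddle point; its barriers here are measured from the minimum at the reactant end of the path, at B3LYP-D3(BJ)/def2-SVP, on that level's own geometries and harmonic frequencies, the gas ideal at 1 atm, 298.15 K. The Gibbs free energy of activation is the electronic barrier plus the changes in zero-point energy and thermal enthalpy, plus the entropy term, which is minus the temperature times the change in entropy. For this step the calculation gives 73.9 kcal/mol in electronic energy and 70.1 kcal/mol in free energy: its correction is -3.8 kcal/mol. The entropy term alone comes to -0.9 kcal/mol: a single molecule keeps its translation and nearly all its rotation on the way to the saddle point. Four in five of 127 counted steps of the class show a correction from -4.9 kcal/mol to -2.6 kcal/mol, median -3.5 kcal/mol; this step's correction lies inside that range. With 3.5 kcal/mol taken off, the electronic barrier met the barrier in free energy within 1.4 kcal/mol in at least four of five counted steps; the same serves for a further step of the class. Applied here the rule yields 70.4 kcal/mol, the calculation 70.1 kcal/mol; that leaves 0.3 kcal/mol, which is inside the margin.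

How often such an estimate holds was counted on some computed cases of the class; for further cases it may hold less often.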